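`C[C:7](=O)[N:5](O)[CH:6]=O`

Three groups sit on one nitrogen, N5, in `C[C:7](=O)[N:5](O)[CH:6]=O>>C[CH:7]=O.O=[C:6]=[N:5]O`: a hydroxyl group, an acetyl group with its carbonyl carbon C7, and a formyl group with its carbonyl carbon C6. The formyl carbon C6 carries the hydrogen H6, and C7 carries a methyl group. N5 is flanked by these two carbonyl carbons, each one bond away from it, and H6 stands two bonds from N5 and three bonds from C7.

In this step, as in every member of its class, a carbon-hydrogen bond forms, a carbon-hydrogen bond breaks, a carbon-nitrogen bond breaks and a carbon-nitrogen single bond becomes a double bond; the members are steps that start from one molecule, all from two public data sets and recomputed here. Membership goes by the changing bonds and by which of them share an atom, not by what else the molecule bears; the largest member has 10 non-hydrogen atoms.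

The reactant is an open chain with N5 as its branch point, and this one molecule splits into two. The C6-H6 bond breaks and the C7-H6 bond forms, which puts the formyl hydrogen on the acetyl carbon. The N5-C7 bond breaks, and this parts the acetyl group from the nitrogen. The N5-C6 bond rises to a double bond. At the saddle point the reacting atoms H6, C6, N5 and C7 form a ring of four atoms. One product is acetaldehyde, in which C7 now bears the methyl group, its oxygen and the former H6. In the other product C6 now bears two double bonds, one to its oxygen and one to N5, and N5 now bears C6 and the hydroxyl group.

Measured from the minimum at the reactant end of the path, the two barriers share one level, B3LYP-D3(BJ)/def2-SVP, which also gave geometries and harmonic frequencies; the gas counts as ideal, 1 atm, 298.15 K; in this class one molecule passes through the saddle point. The Gibbs free energy of activation is the electronic barrier plus the changes in zero-point energy and thermal enthalpy, plus the entropy term, which is minus the temperature times the change in entropy. In electronic energy the barrier is 73.7 kcal/mol, in free energy 68.7 kcal/mol: this step's correction comes to -5.0 kcal/mol. Taken alone the entropy term amounts to -1.2 kcal/mol; with one molecule, translation is kept and rotation nearly so, and what changes is vibration. Counted over 83 of the class's steps, the correction has a median of -3.5 kcal/mol; the middle four fifths reach from -5.1 kcal/mol to -2.4 kcal/mol; the step told here lies inside that range. To estimate a further step of this class, take 3.5 kcal/mol off its electronic barrier and expect to be within 1.6 kcal/mol, as for at least four in five counted steps. 73.7 kcal/mol less 3.5 kcal/mol leaves 70.2 kcal/mol; computed: 68.7 kcal/mol; the gap, 1.5 kcal/mol, lies inside the margin.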